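The forecaster had the drawn step in front of it, `C[NH:4][CH2:1][C:7](N)(N)[NH:6]N>>C[NH:4][C:7](N)(N)[CH2:1][NH:6]N`, along with the bonds that change. It had no energy, no distance and no bond order from the calculation.

The drawing alone says a good deal. C1 is a methylene carbon and carries the methylamino nitrogen N4. Its neighbour C7 carries two amino groups and the hydrazino nitrogen N6. In the product these two nitrogens have swapped carbons: N4 sits on C7 beside the two amino groups, and N6 sits on C1. C1-N4 and C7-N6 break, while C7-N4 and C1-N6 form. The carbon-carbon bond stays in place, and the two amino groups stay on C7. The atoms C1, C7, N4 and N6 make up the ring of four atoms at the transition state.

The forecaster pictured the two nitrogens bridging both carbons and passing each other across the carbon-carbon bond. It reasoned that two strong carbon-nitrogen bonds would have to loosen at once. It argued that the carbons would offer nothing to support that bridged arrangement. The two amino groups on C7 might soften the cost slightly. The forecaster thought that the two bridging nitrogens would repel each other all the same. It concluded that the exchange would be costly, and it guessed a figure for the barrier.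

The forecaster reasoned that reactant and product would lie close in energy because both carry the same set of substituents. From that it expected a transition state midway between the two ends. It expected the breaking C1-N4 and the forming C1-N6 to be stretched to similar partial-bond lengths, with the breaking one marginally shorter. The forecaster concluded that the transition state would be central.

Now to the calculation, beginning with plain distances. The bonds that must go start out with a C1-N4 distance of 1.45 Å at the reactant end of the path and a C7-N6 distance of 1.47 Å. The bonds that must appear finish with a C7-N4 distance of 1.47 Å at the product end of the path and a C1-N6 distance of 1.45 Å.

Between those two structures lies the saddle point, and C1 is the first carbon to inspect. The new bond on that carbon shows a C1-N6 distance of 1.99 Å at the transition state. The forecast of 2.08 Å for C1-N6 is 0.09 Å longer than the calculated value and counts as a hit. The old bond on the same carbon comes next, with a C1-N4 distance of 2.06 Å. The forecast of 2.05 Å for C1-N4 is 0.01 Å shorter than the calculated value and counts as a hit. The guess that the breaking C1-N4 would be marginally shorter than the forming C1-N6 does not hold, though: C1-N4 is the longer of the two. The other carbon, C7, has a C7-N4 distance of 2.48 Å and a C7-N6 distance of 2.38 Å.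

Distances alone leave open how far each bond has come, and bond orders speak to that. Here by bond order is meant the Wiberg bond order in the IAO basis, by charge the IAO charge, at B3LYP-D3(BJ)/def2-SVP. The two bonds being made stand at a bond order of 0.40 for C1-N6 at the transition state and a bond order of 0.11 for C7-N4. The other two bonds stand at a bond order of 0.35 for C1-N4 and a bond order of 0.15 for C7-N6. C1-N6 has covered 38% of the way to its product bond order, and C7-N4 has covered 9% of the way to its product bond order. For those other two, C1-N4 has covered 67% of the way to its product bond order, and C7-N6 has covered 87% of the way to its product bond order. On average the four forming and breaking bonds stand at 50% of their change in bond order. The blind forecast that the transition state would be central holds: this is a central transition state.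

The path has a single stage. As for the sequence, along the path C1-N4 changes before C7-N4, and along the path C7-N4 lags behind C7-N6.

The two travelling nitrogens are worth a look as well. The calculation sets -0.40 e on N4 at the reactant end of the path beside -0.62 e on N4 at the transition state. For the other nitrogen the pair is -0.33 e on N6 at the reactant end of the path and -0.46 e on N6 at the transition state.

That leaves the price of the swap, the number a bench chemist asks for. Here unless something else is named, an energy here is an electronic energy at ωB97M-V/def2-TZVP on geometries from B3LYP-D3(BJ)/def2-SVP in the gas phase, and a barrier is counted from the minimum at the reactant end of the path. For the overall exchange the calculation puts a 0.7 kcal/mol reaction energy in electronic energy between the minima at the two ends of the path at ωB97M-V/def2-TZVP//B3LYP-D3(BJ)/def2-SVP in the gas phase. The climb to the saddle point comes out as a 97.6 kcal/mol barrier in electronic energy above the minimum at the reactant end of the path at ωB97M-V/def2-TZVP//B3LYP-D3(BJ)/def2-SVP in the gas phase. The blind forecast of 55.0 kcal/mol for the barrier in electronic energy above the minimum at the reactant end of the path at ωB97M-V/def2-TZVP//B3LYP-D3(BJ)/def2-SVP in the gas phase lies 42.6 kcal/mol under the calculated value.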